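Start with the drawing and with what sits at the reacting atoms: `COC(=O)[N-:7][N+:9](C)=[CH2:2].CS[C:8]#[CH:3]>>COC(=O)[N:7]1[N:9](C)[CH2:2][CH:3]=[C:8]1SC`. The step drawn here, read from left to right, is a 1,3-dipolar cycloaddition of an azomethine imine to an alkyne. In the azomethine imine, N7 carries the formal negative charge and a methoxycarbonyl group. Right beside it, N9 carries the formal positive charge and a methyl group, and it is double-bonded to C2, a methylene end with two hydrogens. The other molecule is a terminal alkyne: C3 holds one hydrogen, and C8 holds a methylthio group, with the sulfur attached straight to the reacting carbon. Two bonds form. C2-C3 joins the methylene end to the alkyne carbon that bears hydrogen, and N7-C8 joins the nitrogen with the carbonyl group to the carbon that bears sulfur. C2-N9 drops to a single bond, and C3-C8, a triple bond in the alkyne, is a double bond in the product. The drawn product is a neutral five-membered ring with two adjacent nitrogens. Its methylthio group stands on a carbon of the ring double bond, right beside the nitrogen with the carbonyl group. Every barrier here is an electronic energy at B3LYP-D3(BJ)/def2-SVP; each barrier stands above the separated molecules; no structure was relaxed in a solvent model: each such model acts on the gas-phase geometries as they are. In a conductor-like polarizable continuum model of acetonitrile this step's barrier is 4.3 kcal/mol; in the SMD (solvation model based on density) continuum model of acetonitrile it is 3.3 kcal/mol; the shift with the change of model is -1.0 kcal/mol. Looking at all 207 counted steps of this class, eight of ten shifts lie from -1.3 kcal/mol to -0.3 kcal/mol, around a median of -0.7 kcal/mol; this step is one of the counted; it lies within that span. Where a further step of this class comes in, the barrier in the SMD model of acetonitrile is estimated as the one in the conductor-like model of acetonitrile less 0.7 kcal/mol, in most cases within 0.6 kcal/mol (so far does the span reach from its median); that margin is on the change of model alone; more than half of the median shift is margin here (0.6 kcal/mol of 0.7 kcal/mol): the direction carries to a further step, the size much less so. Taking this step as the case, 4.3 kcal/mol less 0.7 kcal/mol is 3.6 kcal/mol; the calculation in the SMD model of acetonitrile gives 3.3 kcal/mol, and that leaves 0.3 kcal/mol, inside the margin; without the 0.7 kcal/mol of the rule the gap is 1.0 kcal/mol.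

How often such an estimate holds was counted on some computed cases of the class; for further cases it may hold less often.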